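What number should I quote as the barrier for this azide and this alkene?

Let us begin with the drawing, and take our time over it: `Clc1ccc([N:9]=[N+:2]=[N-:6])cc1.C/[CH:5]=[CH:1]\OC(F)(F)F>>C[C@@H:5]1[N:6]=[N:2][N:9](c2ccc(Cl)cc2)[C@@H:1]1OC(F)(F)F`. On the azide, N9 carries the para-chlorophenyl ring, N2 stands in the middle, and N6 is the free end. On the alkene, C1 carries the oxygen with its trifluoromethyl group, and C5 carries a methyl group. The bonds that must form are N9-C1 and N6-C5. C1-C5 drops to a single bond, as does N9-N2. A ring of five atoms, C1, C5, N6, N2 and N9, closes in the product.

The step drawn here, read from left to right, is a 1,3-dipolar cycloaddition of an azide to an alkene.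

Before any calculation, what might someone guess from these structures alone? The forecaster reasoned that the trifluoromethyl group would weaken the oxygen as a donor. The forecaster thought that the para-chlorine would make the azide a slightly better acceptor. An ordinary electronic match would then be expected between the partners. From that, one would expect a barrier typical of an aryl azide adding to an unactivated alkene. The forecaster reasoned that two pi bonds would be traded for two sigma bonds, so the reaction should run strongly downhill. The forecaster thought that the cis substituents and the weakened nitrogen-nitrogen double bond would keep the product from lying deeper.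

Now to your question. One saddle point can carry several correct numbers, so we fix a setting before we quote any of them. The setting, unless another is named: electronic energy, ωB97M-V/def2-TZVP//B3LYP-D3(BJ)/def2-SVP, the gas phase, with a barrier measured from the separated molecules.

The calculation arrives at a 20.9 kcal/mol barrier in electronic energy above the separated molecules at ωB97M-V/def2-TZVP//B3LYP-D3(BJ)/def2-SVP in the gas phase. The blind forecast of 20.5 kcal/mol for the barrier in electronic energy above the separated molecules at ωB97M-V/def2-TZVP//B3LYP-D3(BJ)/def2-SVP in the gas phase proved 0.4 kcal/mol too low, which counts as a hit.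

Next, keep the geometries and change only the level. On the geometries optimised at B3LYP-D3(BJ)/def2-SVP, the saddle point's and those of the minima on both sides, the barrier in electronic energy above the separated molecules in the gas phase comes to 14.4 kcal/mol at B3LYP-D3(BJ)/def2-SVP, 18.1 kcal/mol at M06-2X/6-31G(d), 20.0 kcal/mol at ωB97X-D/6-311+G(d,p), 23.3 kcal/mol at ωB97X-D/def2-TZVP and 20.9 kcal/mol at ωB97M-V/def2-TZVP. Each level can also be paired with the one that made the geometries: in electronic energy in the gas phase, the change from B3LYP-D3(BJ)/def2-SVP to M06-2X/6-31G(d)//B3LYP-D3(BJ)/def2-SVP raises the barrier, counted from the separated molecules, by 3.7 kcal/mol. Next, in electronic energy in the gas phase, the change from B3LYP-D3(BJ)/def2-SVP to ωB97X-D/6-311+G(d,p)//B3LYP-D3(BJ)/def2-SVP raises the barrier, counted from the separated molecules, by 5.6 kcal/mol. And again, in electronic energy in the gas phase, the change from B3LYP-D3(BJ)/def2-SVP to ωB97X-D/def2-TZVP//B3LYP-D3(BJ)/def2-SVP raises the barrier, counted from the separated molecules, by 8.9 kcal/mol.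

Where does the step lead?

The path has a reaction energy that comes to -27.8 kcal/mol in electronic energy between the minima at the two ends of the path at ωB97M-V/def2-TZVP//B3LYP-D3(BJ)/def2-SVP in the gas phase. The step shows a reaction energy that comes to -22.7 kcal/mol in electronic energy between the minima at the two ends of the path at B3LYP-D3(BJ)/def2-SVP in the gas phase. The calculation gives a reaction energy that comes to -33.3 kcal/mol in electronic energy between the separate, relaxed molecules of the two sides at ωB97M-V/def2-TZVP//B3LYP-D3(BJ)/def2-SVP in the gas phase. The blind forecast of -29.0 kcal/mol for the reaction energy in electronic energy between the separate, relaxed molecules of the two sides at ωB97M-V/def2-TZVP//B3LYP-D3(BJ)/def2-SVP in the gas phase proved 4.3 kcal/mol too high.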